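Bonds to make in `CS(=O)(=O)[N:7]=[N+:9]=[N-:1].C1C[CH:8]=[CH:4]O1>>CS(=O)(=O)[N:7]1[N:9]=[N:1][C@H:4]2OCC[C@@H:8]12`: N7-C8 and N1-C4. Nothing is drawn as breaking outright, but N7-N9 drops to a single bond, and C8-C4 drops to a single bond.

As drawn, from left to right, this step is a 1,3-dipolar cycloaddition of an azide to an alkene.

Partner A is `CS(=O)(=O)[N:7]=[N+:9]=[N-:1]`, which bears N1, N7 and N9, and partner B is `[CH:8]1=[CH:4]OCC1`, which bears C4 and C8. Note the substituents on the reacting atoms. N7 carries the methanesulfonyl group, while N1 is bonded only to N9. C4 carries the ring oxygen, and C8 carries a ring methylene. The sulfonyl-bearing nitrogen therefore ends up on the carbon next to the methylene, and N1 ends up on the carbon next to the oxygen. Partner B is a five-membered ring, and it stays intact in the product, now fused to a second five-membered ring made of N7, N9, N1, C4 and C8.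

Open questions: what do the new bonds look like at the saddle point, which partner gives electrons, and how high is the climb?

Start with the geometry. The saddle point has a single imaginary frequency of 361i cm-1. The optimised structure has N7-C8 at 2.20 Å and N1-C4 at 2.15 Å at the transition state, and the product has an N7-C8 distance of 1.47 Å at the product end of the path and an N1-C4 distance of 1.49 Å. The charges are IAO charges and the bond orders are of Wiberg's kind, in the IAO basis, at B3LYP-D3(BJ)/def2-SVP.

How far has each new bond come? N7-C8 has covered 32% of the way to its product bond order at the transition state, and N1-C4 has covered 35% of the way to its product bond order. This is an early transition state, and along the path the bonds change in one stage. The step also has a synchronicity of 0.95 at the transition state.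

What about the bonds already present? The same structure has N7-N9 with a bond order of 1.32 at the transition state, C8-C4 with a bond order of 1.45 and N9-N1 with a bond order of 2.11.

Now, which partner gives electrons? On the frontier orbitals, the gap from the HOMO of partner B to the LUMO of partner A at B3LYP-D3(BJ)/def2-SVP, 3.7 eV, is smaller than the gap from the HOMO of partner A to the LUMO of partner B at B3LYP-D3(BJ)/def2-SVP, 9.0 eV. Partner B's side shows -0.25 e on C8 at the reactant end of the path and then -0.13 e on C8 at the transition state. Partner A's side shows -0.11 e on N1 at the reactant end of the path and then -0.14 e on N1 at the transition state.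

Last, the energies. The level is PBE0-D3(BJ)/def2-SVP//B3LYP-D3(BJ)/def2-SVP in the gas phase, the energies are given in electronic energy and a barrier is counted from the separated molecules, unless something else is named. The calculation finds a barrier that comes to 11.0 kcal/mol in electronic energy above the separated molecules at PBE0-D3(BJ)/def2-SVP//B3LYP-D3(BJ)/def2-SVP in the gas phase. The step ends with a reaction energy of -38.7 kcal/mol in electronic energy between the separate, relaxed molecules of the two sides at PBE0-D3(BJ)/def2-SVP//B3LYP-D3(BJ)/def2-SVP in the gas phase. With the geometries unchanged, a better level, ωB97M-V/def2-TZVP, gives this step a barrier of 19.0 kcal/mol and a reaction energy of -33.0 kcal/mol.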